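Question: given only the drawn structures of `C=[C:2](O[C:9](O)=[O:4])[C:8](=O)O>>C=[C:2]1O[C@:9]1(O)[O:4][C:8](=O)O`, what did a blind forecast say about the barrier and the saddle point of this rearrangement, and what does the calculation give?

The forecaster could see the reactant `C=[C:2](O[C:9](=[O:4])O)[C:8](=O)O`, the product `C=[C:2]1O[C@:9]1(O)[O:4][C:8](=O)O`, the list of bonds that change, and the method and medium to be used. It could see no energy, no length and no bond order from the calculation. The drawn structures say this much to anyone. In the reactant C2 carries a terminal methylene group, the acid carbon C8 and an oxygen that links it to C9. C9 also carries a hydroxyl group and the doubly bonded O4. In the product C9-C2 forms, so a three-membered ring of C2, the linking oxygen and C9 closes. C8-C2 breaks and C8-O4 forms, so the acid group sits on O4 in the product. C9-O4 drops to a single bond. The reacting atoms C2, C8, O4 and C9 make up a ring of four atoms at the saddle point.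

The forecaster reasoned that the product, a small ring with several oxygen substituents on one ring carbon, should lie above the reactant in energy. It expected the transition state to look like the product for that reason. The forecaster pictured a bridged arrangement in which C8 would be partly bound to both C2 and O4. The forecaster thought that O4 could attack an acid carbon reasonably well, but it thought that nothing in the molecule would give the shift a real push. The forecaster argued that the acid carbon would have to be moved over a considerable distance while its old bond is stretched, so it expected a high barrier. For the geometry it expected the breaking bond at C8 to be clearly stretched. The new bond from C8 to O4 should, in the forecaster's view, still be incompletely made.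

Now the geometry of the saddle point. The calculation gives C9-C2 at 1.76 Å and C8-O4 at 1.55 Å and C8-C2 at 1.99 Å at the transition state. To judge what these lengths mean for the bonding a convention is needed: bond orders are Wiberg bond orders in the IAO basis and charges are IAO charges, at B3LYP-D3(BJ)/def2-SVP on the data set's geometries. On that scale the calculation gives a C9-C2 bond order of 0.40 at the transition state, a C8-O4 bond order of 0.65 and a C8-C2 bond order of 0.38. The carbonyl bond of the carbonate group shows a C9-O4 bond order of 1.16. On how far each bond has come: C9-C2 has made 41% of its change in bond order, and C8-O4 has made 66% of its change in bond order. For the breaking bond, C8-C2 has made 62% of its change in bond order. On the ring closure against the two bonds at C8: at the transition state, C9-C2 is less advanced than C8-O4, and at the transition state, C9-C2 is less advanced than C8-C2. As an average, the three forming and breaking bonds have made 56% of their change in bond order on average at the transition state. The calculation also gives a synchronicity of 0.87 at the transition state. The charges at the two carbonyl carbons come out as a charge of 0.62 e on C8 at the transition state and a charge of 0.69 e on C9.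

The energies need their convention as well: unless something else is named, an energy here is an electronic energy at B3LYP-D3/TZVP in the gas phase, and a barrier is counted from the reactant as the data set optimised it on its own. The energies are the RGD1 data set's own, at B3LYP-D3/TZVP; the set assigned the saddle point to this reaction with a trained classifier and reports no path followed from it at a DFT level; bond orders and charges are ours, at B3LYP-D3(BJ)/def2-SVP on the data set's geometries. The calculation gives a barrier of 99.7 kcal/mol in electronic energy at B3LYP-D3/TZVP in the gas phase (above the reactant as the data set optimised it on its own). For the two sides set against each other it gives a reaction energy of 42.8 kcal/mol in electronic energy at B3LYP-D3/TZVP in the gas phase (between the molecules of the two sides, each as the data set optimised it on its own). For the back reaction it gives a 56.9 kcal/mol reverse barrier in electronic energy at B3LYP-D3/TZVP in the gas phase (above the product as the data set optimised it on its own).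

The verdicts follow, item by item. On the height of the barrier: the blind forecast of 60.0 kcal/mol for the barrier in electronic energy at B3LYP-D3/TZVP in the gas phase (above the reactant as the data set optimised it on its own) came out 39.7 kcal/mol too low. On the character of the saddle point: the blind forecast that the transition state would be late does not hold: the saddle point is central. On the new bond at C8: the blind forecast of 1.95 Å for C8-O4 at the transition state came out 0.40 Å too long. On the old bond at C8: the forecast of 2.05 Å for C8-C2 came out 0.06 Å too long, which counts as a hit.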